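We begin at the reactant end of the path, where every bond stands as drawn. The reaction on our board is `COC(=O)C[NH2+:3][BH3-:5].FC(F)C[CH:1]=[O:6]>>COC(=O)C[NH:3][BH2:5].FC(F)C[CH2:1][OH:6]`. Let us take the left partner, `COC(=O)C[NH2+:3][BH3-:5]`, and read it atom by atom. N3 carries H3 and a second hydrogen, and it is joined to a methylene carbon that leads to the methyl ester group. N3 is also bonded to B5, which carries H5 and two other hydrogens. As drawn, N3 has a formal positive charge and B5 a formal negative charge. Now the right partner, `FC(F)C[CH:1]=[O:6]`. C1 is doubly bonded to O6, and it carries one hydrogen and a methylene carbon, which is joined in turn to a carbon bearing two fluorines.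

We can read what has to change straight off the drawing. H5 stands on B5 and H3 on N3, and both of them end up on the carbonyl partner. So B5-H5 breaks and H3-N3 breaks, while H5-C1 forms and H3-O6 forms. C1-O6 drops to a single bond. N3 and B5 stay bonded to each other in `COC(=O)C[NH:3][BH2:5]`, and C1 and O6 carry H5 and H3 in `FC(F)C[CH2:1][OH:6]`. The fluorines and the ester group take part in none of the bonds that change.

As drawn, from left to right, this step is a transfer of two hydrogens from an amine borane to a carbonyl group.

Let us fix our terms on the corner of the board. For our bookkeeping, unless something else is named, an energy here is an electronic energy at B3LYP-D3(BJ)/def2-SVP in the gas phase and a barrier is counted from the complex of the two partners. Likewise, the charges are IAO charges and the bond orders are of Wiberg's kind, in the IAO basis.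

Now we walk along the path, keeping our eyes on H3 and H5 and the four bonds that touch them. At 26% of the stretch of the path in which the bonds change, the electronic energy at B3LYP-D3(BJ)/def2-SVP in the gas phase is 7.0 kcal/mol above the complex of the two partners, with H3-O6 at 1.58 Å (bond order 0.14), H5-C1 at 1.64 Å (0.21), H3-N3 at 1.06 Å (0.74), B5-H5 at 1.26 Å (0.73).

Where does the transition state lie? The transition state is reached at 40% of the stretch of the path in which the bonds change.

How high does it stand? The calculation gives an 8.7 kcal/mol barrier at B3LYP-D3(BJ)/def2-SVP in the gas phase, in electronic energy, above the complex of the two partners. Right beside it we write a 13.8 kcal/mol barrier at ωB97M-V/def2-TZVP//B3LYP-D3(BJ)/def2-SVP in the gas phase, in electronic energy, above the complex of the two partners.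

How far have the four bonds come by bond order at the transition state? The four forming and breaking bonds have made 37% of their change in bond order at the transition state, on average: by that measure (under 40% early, over 60% late) it is early; where it lies on the way, in per cent of the stretch, is another measure.

We stay at that structure and look at H5, the hydrogen shared by B5 and C1. At the transition state, B5-H5 and H5-C1 are about equally far along.

The path has a single stage.

We go on along the path, with our eyes on H3-N3 and B5-H5 and on the new bonds H3-O6 and H5-C1. At 95% of the stretch of the path in which the bonds change, the electronic energy at B3LYP-D3(BJ)/def2-SVP in the gas phase is 12.5 kcal/mol below the complex of the two partners, with H3-O6 at 0.98 Å (bond order 0.79), H5-C1 at 1.11 Å (0.88), H3-N3 at 1.88 Å (0.08), B5-H5 at 1.91 Å (0.07).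

From the point at 95% of that stretch the energy has 10.2 kcal/mol yet to fall to the minimum at the product end of the path. The whole path carries a reaction energy of -22.7 kcal/mol at B3LYP-D3(BJ)/def2-SVP in the gas phase, in electronic energy, between the minima at the two ends of the path.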